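`C1C[N+:4]([O-:9])=[CH:2]C1.C/[N:1]=[CH:7]/CC(F)(F)F`

We have two bonds to make, C2-C7 and O9-N1, and the step on the board is `C1C[N+:4]([O-:9])=[CH:2]C1.C/[N:1]=[CH:7]/CC(F)(F)F>>C[N:1]1[O:9][N:4]2CCC[C@H:2]2[C@@H:7]1CC(F)(F)F`. No bond breaks outright. C2-N4 drops to a single bond. C7-N1 drops to a single bond as well.

Let us read the two partners slowly. On the left, C2 and N4 stand in a ring of five atoms, N4 carries the positive charge, and O9 on it carries the negative one. In the other partner, N1 carries a methyl group, and C7 carries a methylene end that bears the trifluoromethyl group. With C2-C7 and O9-N1 in place, the atoms C2, N4, O9, N1 and C7 make up a new ring of five atoms, and it shares N4 and C2 with the old ring. As drawn, from left to right, this step is a 1,3-dipolar cycloaddition of a nitrone to an imine. This way round is one of two ways in which these two partners could add; calculation alone does not settle which way such partners take in an experiment.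

The saddle point we are looking at is endo. What is open about it? How high does it stand? From which starting point do we count? And how does the number move when we change the level of theory or the medium?

We need a convention before any energy goes on the board, and we take this one: what follows is electronic energy at ωB97M-V/def2-TZVP on geometries from B3LYP-D3(BJ)/def2-SVP in the gas phase, with each barrier counted from the separated molecules, wherever nothing else is named. The calculation finds a 26.0 kcal/mol barrier above the separated molecules, in electronic energy at ωB97M-V/def2-TZVP//B3LYP-D3(BJ)/def2-SVP in the gas phase.

That count begins with the two molecules apart. The reactant end of the path is a minimum of its own, the complex of the two partners. The same saddle point, seen from there, carries a 32.8 kcal/mol barrier above the complex of the two partners, in electronic energy at ωB97M-V/def2-TZVP//B3LYP-D3(BJ)/def2-SVP in the gas phase. How far apart do the two zeros lie on the geometry's own level? Counted from the complex of the two partners the barrier in electronic energy at B3LYP-D3(BJ)/def2-SVP in the gas phase is 9.6 kcal/mol higher than counted from the separated molecules. The depth of the complex is no sharp number here: in a double-zeta basis close partners borrow each other's basis functions, and that lowers both the complex and the transition state by a few kcal/mol against the separated molecules.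

Now we go back to the separated molecules and turn to the level of theory. What happens to the number when only the energy evaluation changes? Keeping the structures of the saddle point and of the minima on both sides as B3LYP-D3(BJ)/def2-SVP gave them, the barrier in electronic energy above the separated molecules in the gas phase is 19.5 kcal/mol at B3LYP-D3(BJ)/def2-SVP, 22.0 kcal/mol at M06-2X/6-31G(d), 20.7 kcal/mol at ωB97X-D/def2-SVP, 26.7 kcal/mol at ωB97X-D/def2-TZVP and 26.0 kcal/mol at ωB97M-V/def2-TZVP. We can set each of these against the geometry's own level in turn. For the first of the other levels, in electronic energy in the gas phase, the change from B3LYP-D3(BJ)/def2-SVP to M06-2X/6-31G(d)//B3LYP-D3(BJ)/def2-SVP raises the barrier, counted from the separated molecules, by 2.5 kcal/mol. For the second, in electronic energy in the gas phase, the change from B3LYP-D3(BJ)/def2-SVP to ωB97X-D/def2-SVP//B3LYP-D3(BJ)/def2-SVP raises the barrier, counted from the separated molecules, by 1.2 kcal/mol. For the third, in electronic energy in the gas phase, the change from B3LYP-D3(BJ)/def2-SVP to ωB97X-D/def2-TZVP//B3LYP-D3(BJ)/def2-SVP raises the barrier, counted from the separated molecules, by 7.2 kcal/mol.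

Last comes the medium, with two continuum models for each of two solvents. Starting with the polar one on our list, at B3LYP-D3(BJ)/def2-SVP, in electronic energy, a conductor-like polarizable continuum model of acetonitrile in place of the gas phase moves the barrier, counted from the separated molecules, by 0.9 kcal/mol: the two values count as about the same. Staying with that solvent, at B3LYP-D3(BJ)/def2-SVP, in electronic energy, the SMD (solvation model based on density) continuum model of acetonitrile in place of the gas phase moves the barrier, counted from the separated molecules, by 0.4 kcal/mol: the two values count as about the same. Turning to the other solvent, at B3LYP-D3(BJ)/def2-SVP, in electronic energy, a conductor-like polarizable continuum model of toluene in place of the gas phase moves the barrier, counted from the separated molecules, by 0.6 kcal/mol: the two values count as about the same. With its second model, at B3LYP-D3(BJ)/def2-SVP, in electronic energy, the SMD (solvation model based on density) continuum model of toluene in place of the gas phase raises the barrier, counted from the separated molecules, by 1.3 kcal/mol.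

Where does the step lead? The step has a reaction energy that comes to 14.8 kcal/mol between the minima at the two ends of the path, in electronic energy at B3LYP-D3(BJ)/def2-SVP in the gas phase. The path shows a reaction energy that comes to 8.8 kcal/mol between the minima at the two ends of the path, in electronic energy at ωB97M-V/def2-TZVP//B3LYP-D3(BJ)/def2-SVP in the gas phase.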